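`Cl[C@H:2]1[CH:4]=[CH:9][CH2:3]1`

Notes to self, ring opening of the chlorinated four-membered ring. The bonds that have to change are C2-C3, C2-C4, C9-C3 and C4-C9, four in all, in `Cl[C@H:2]1[CH:4]=[CH:9][CH2:3]1>>Cl/[CH:2]=[CH:4]\[CH:9]=[CH2:3]`.

C2-C3 breaks, and that opens the ring into a chain of the same four carbons. C2-C4 rises to a double bond. C9-C3 rises to a double bond. C4-C9 drops to a single bond. Every pair of carbons bonded in the chain is already bonded in the ring, so this step makes no new connection between atoms and cuts exactly one.

Now the reactant, atom by atom. The ring has four carbons: C2 is bonded to C4, C4 to C9, C9 to C3, and C3 back to C2. C2 carries the chlorine and one hydrogen, and it is the stereocentre as drawn. C4 and C9 share the ring's one double bond and carry one hydrogen each. C3 is the methylene carbon of the ring. Bookkeeping for the carbon skeleton: the ring has three single bonds and one double bond, and the chain has one single bond and two double bonds.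

Now the product. It is the open chain C2, C4, C9, C3, with C2 and C3 as its two ends. The chlorine stays on C2, and the hydrogens stay where they were: one each on C2, C4 and C9, two on C3. The double bonds are C2-C4 and C9-C3, with C4-C9 the single bond between them, and C3 is a methylene end. Across C2-C4 the chlorine and C9 stand on the same side as drawn. The stereocentre of the reactant is gone in the diene. One saddle point joins the ring and the chain.

Each number in a solvent rests on single points at the gas-phase geometries, in electronic energy at B3LYP-D3(BJ)/def2-SVP, and is set against the gas phase; the barrier is counted from the minimum at the reactant end of the path; up to 0.5 kcal/mol counts as about the same. The ring opening faces a barrier of 44.3 kcal/mol in the gas phase. In acetonitrile the conductor-like model raises the barrier by 0.2 kcal/mol and SMD raises it by 1.0 kcal/mol: the first counts as about the same as in the gas phase. In toluene the conductor-like model raises the barrier by 0.1 kcal/mol and SMD raises it by 1.0 kcal/mol: the first counts as about the same as in the gas phase. Between the two solvents in the conductor-like model the barrier differs by 0.1 kcal/mol, which counts as about the same. Charges are IAO charges. The labelled atoms are the four ring carbons as drawn, C2, C4, C9 and C3, and the bonds that change at them are C2-C3, C2-C4, C9-C3 and C4-C9. The labelled atoms bear about as much charge, whatever its sign, at the transition state as at the reactant end of the path. Of every 100 steps computed alike whose labelled atoms bear about as much charge, signs aside, at the transition state, acetonitrile in the conductor-like model lowers the barrier in 51, leaves it about the same in 33 and raises it in 16: this step is one of the 33 with about the same barrier; in SMD acetonitrile raises this step's barrier.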